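Which bonds change in the step `C/[CH:3]=[S+:1]/[O-:2].C[C:5]#[C:8]C>>C[C@@H:3]1[S:1][O:2][C:8](C)=[C:5]1C`, and how high is its barrier in the calculation?

C3 of the sulfine `C/[CH:3]=[S+:1]/[O-:2]` carries a methyl group and a hydrogen and stands in a double bond to S1. S1 bears a formal positive charge and has O2 as its other neighbour, and O2 bears a formal negative charge. The chain of C3, S1 and O2 thus has carbon at one end, oxygen at the other and sulfur in the middle. The alkyne `C[C:5]#[C:8]C` has a triple bond between C5 and C8. Each of these two carbons carries one methyl group and no hydrogen, and the molecule is symmetric as drawn. As drawn, from left to right, this step is a 1,3-dipolar cycloaddition of a sulfine (a thiocarbonyl oxide) to an alkyne.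

Both ends of the sulfine chain meet the alkyne. The carbon end bonds to one alkyne carbon: the new bond C3-C5 forms. The oxygen end bonds to the other alkyne carbon: the new bond O2-C8 forms. Two bonds form in this way, and none of the drawn bonds breaks. C3-S1 drops to a single bond, and C5-C8 drops to a double bond. At the saddle point the reacting atoms C3, S1, O2, C8 and C5 form a ring of five atoms.

The product `C[C@@H:3]1[S:1][O:2][C:8](C)=[C:5]1C` holds a new ring of five atoms, with sulfur and oxygen as neighbours in it. C3 now bears its methyl group, its hydrogen, S1 and C5, and it is drawn as a stereocentre. C5 and C8 each bear a methyl group on the ring double bond. S1 and O2 carry no formal charge.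

On geometries from B3LYP-D3(BJ)/def2-SVP throughout: electronic energies in the gas phase, with barriers from the separated molecules. -0.4 kcal/mol: by so much this step's barrier moves from M06-2X/def2-TZVP, 23.5 kcal/mol, to ωB97M-V/def2-TZVP, 23.1 kcal/mol. In its class, 511 steps computed alike, the same change comes to -0.5 kcal/mol in the median and to between -1.1 kcal/mol and +0.2 kcal/mol in eight of ten: this step lies inside that span. The class's median move, -0.5 kcal/mol, is small: what counts on a next step of this class computed alike is the allowance: the barrier at M06-2X/def2-TZVP with the median added came within 0.7 kcal/mol of the barrier at ωB97M-V/def2-TZVP in eight of ten or more of these steps. For this step too the sum came within the allowance: 23.0 kcal/mol, 0.1 kcal/mol from its barrier at ωB97M-V/def2-TZVP.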